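In the reaction `COC(=O)C[C:1]#[N+:8][S-:9].c1csc([CH:5]=[CH2:2])c1>>COC(=O)C[C:1]1=[N:8][S:9][CH2:2][C@H:5]1c1cccs1`, C1 of the first reactant carries a methylene group bonded to a methyl ester group, and N8 carries the terminal sulfur S9. In the second reactant, C5 carries a thiophene ring, while C2 is the unsubstituted methylene end. The step drawn here, read from left to right, is a 1,3-dipolar cycloaddition of a nitrile sulfide to an alkene. Two new bonds form, C1-C5 and S9-C2. C1-N8 drops to a double bond and C5-C2 drops to a single bond. The product has a five-membered ring.

From the structures one would expect the nitrile sulfide to be a high-energy, weakly bound partner. The forecaster reasoned that its soft sulfur end bonds readily to carbon and that the intrinsic barrier is low. The ester-bearing methylene was thought to change the picture only slightly. The forecaster argued that the thienyl group stabilises the alkene by conjugation and that it cannot delocalise a partial charge or radical character developing at C2. This regiochemistry should also force the larger ends of both partners together. The path was therefore expected to cost somewhat more than the alternative with sulfur on C5. For the reaction energy, the forecaster reasoned that two strong sigma bonds replace two weak pi bonds. The lost conjugation of the thienyl group should cost some energy, but the step should still run strongly downhill.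

Energies are given in electronic energy at ωB97M-V/def2-TZVP//B3LYP-D3(BJ)/def2-SVP in the gas phase, unless something else is named, and a barrier is counted from the separated molecules. The calculation finds a 4.4 kcal/mol barrier in electronic energy above the separated molecules at ωB97M-V/def2-TZVP//B3LYP-D3(BJ)/def2-SVP in the gas phase. The blind forecast of 14.0 kcal/mol for the barrier in electronic energy above the separated molecules at ωB97M-V/def2-TZVP//B3LYP-D3(BJ)/def2-SVP in the gas phase lies 9.6 kcal/mol over the calculated value.

Zero-point energy is the vibrational energy that a molecule keeps even in its lowest vibrational state. Its inclusion yields a 5.5 kcal/mol barrier in electronic energy with zero-point energy above the separated molecules at ωB97M-V/def2-TZVP//B3LYP-D3(BJ)/def2-SVP in the gas phase. The enthalpy scale shows a 4.9 kcal/mol barrier in enthalpy above the separated molecules at ωB97M-V/def2-TZVP//B3LYP-D3(BJ)/def2-SVP in the gas phase. Free energy brings a 19.9 kcal/mol barrier in free energy (harmonic, 1 atm) above the separated molecules at ωB97M-V/def2-TZVP//B3LYP-D3(BJ)/def2-SVP in the gas phase. Treating the low modes after Grimme yields a 20.4 kcal/mol barrier in free energy (low modes after Grimme, 1 atm) above the separated molecules at ωB97M-V/def2-TZVP//B3LYP-D3(BJ)/def2-SVP in the gas phase. The change of standard state then gives an 18.0 kcal/mol barrier in free energy (harmonic, 1 M) above the separated molecules at ωB97M-V/def2-TZVP//B3LYP-D3(BJ)/def2-SVP in the gas phase. With the Grimme treatment, the same standard state gives an 18.5 kcal/mol barrier in free energy (low modes after Grimme, 1 M) above the separated molecules at ωB97M-V/def2-TZVP//B3LYP-D3(BJ)/def2-SVP in the gas phase.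

A second starting point is the complex of the two partners. From that complex, the saddle point stands at a 13.8 kcal/mol barrier in electronic energy above the complex of the two partners at ωB97M-V/def2-TZVP//B3LYP-D3(BJ)/def2-SVP in the gas phase. The same zero shows a 16.3 kcal/mol barrier in free energy (harmonic, 1 atm) above the complex of the two partners at ωB97M-V/def2-TZVP//B3LYP-D3(BJ)/def2-SVP in the gas phase. Counted from the complex of the two partners the barrier in electronic energy at B3LYP-D3(BJ)/def2-SVP in the gas phase is 11.7 kcal/mol higher than counted from the separated molecules. The depth of the complex is no sharp number here: in a double-zeta basis close partners borrow each other's basis functions, and that lowers both the complex and the transition state by a few kcal/mol against the separated molecules.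

The path ends with a reaction energy in electronic energy between the minima at the two ends of the path at ωB97M-V/def2-TZVP//B3LYP-D3(BJ)/def2-SVP in the gas phase that comes to -43.4 kcal/mol. It also has a reaction energy in electronic energy between the minima at the two ends of the path at B3LYP-D3(BJ)/def2-SVP in the gas phase that comes to -33.5 kcal/mol. The step shows a reaction energy in electronic energy between the separate, relaxed molecules of the two sides at ωB97M-V/def2-TZVP//B3LYP-D3(BJ)/def2-SVP in the gas phase that comes to -52.8 kcal/mol. The blind forecast of -46.0 kcal/mol for the reaction energy in electronic energy between the separate, relaxed molecules of the two sides at ωB97M-V/def2-TZVP//B3LYP-D3(BJ)/def2-SVP in the gas phase lies 6.8 kcal/mol over the calculated value.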